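`CC1[N:8]([OH:1])[CH2:2]1.[O:9]=[CH2:5]`

Six atoms make up the ring in which the bonds change at the saddle point: C2, C5, O9, H1, O1 and N8. The starting materials are `CC1CN1O`, a three-membered ring whose nitrogen carries a hydroxyl group, and `C=O`. The product is the open chain `CC(CCO)N=O`, and with labels the whole step is `CC1[N:8]([OH:1])[CH2:2]1.[O:9]=[CH2:5]>>CC([N:8]=[O:1])[CH2:2][CH2:5][OH:9]`.

Going round the drawn structures, the changes are these. C5-C2 forms and joins the carbonyl carbon to the methylene carbon of the small ring. C2-N8 breaks, and with it the small ring opens. O1-H1 breaks and O9-H1 forms, so the hydrogen passes across to the carbonyl oxygen. N8-O1 rises to a double bond, and C5-O9 drops to a single bond. Two bonds form and two break, all in the same step.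

The saddle point and the minima on both sides were optimised at B3LYP-D3(BJ)/def2-SVP, and every other level is a single point on those geometries. How high is the barrier, and how much does the number depend on the level at which it is quoted? A convention comes before any answer: energies are given in electronic energy at B3LYP-D3(BJ)/def2-SVP in the gas phase, unless something else is named, and a barrier is counted from the separated molecules.

The shifts are the place to start. Within the geometry's own level there is one term that can be taken apart: at B3LYP-D3(BJ)/def2-SVP, in electronic energy, the D3(BJ) dispersion term lowers the barrier, counted from the separated molecules, by 4.4 kcal/mol. Next comes a level with another name and another basis set: set against B3LYP-D3(BJ)/def2-SVP, M06-2X/def2-TZVP//B3LYP-D3(BJ)/def2-SVP raises the barrier, counted from the separated molecules, by 9.7 kcal/mol, both in electronic energy in the gas phase. For the remaining level the computed result is that, set against B3LYP-D3(BJ)/def2-SVP, ωB97M-V/def2-TZVP//B3LYP-D3(BJ)/def2-SVP raises the barrier, counted from the separated molecules, by 9.4 kcal/mol, both in electronic energy in the gas phase.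

What are the barriers themselves, level by level? In the calculation, the barrier in electronic energy above the separated molecules in the gas phase, always with the saddle point and the minima on both sides as optimised at B3LYP-D3(BJ)/def2-SVP, comes to 25.7 kcal/mol at B3LYP-D3(BJ)/def2-SVP, 30.1 kcal/mol at B3LYP/def2-SVP, 35.4 kcal/mol at M06-2X/def2-TZVP and 35.1 kcal/mol at ωB97M-V/def2-TZVP.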